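We begin at the board with the bonds that change, and here is the whole step, an iridium hydride meeting an aldehyde that carries a benzofuroxan ring: `[O-][n+]1onc2ccc(COc3ccccc3[CH:5]=[O:6])cc21.[IrH+:1]<-1<-2<-3<-4<-5([O:2]CC[NH:7]5C)<-[c]5([c]1([c]2([c]4(C)[c-]35C)C)C)C>>[O-][n+]1onc2ccc(COc3ccccc3[CH2:5][OH:6])cc21.[Ir+:1]<-1<-2<-3<-45([O:2]CC[N:7]5C)<-[c-]5(C)[c]4(C)[c]1(C)[c]2([c]35C)C`. By the drawing, C5-H1 and O6-H7 form, and Ir1-H1 and N7-H7 break. What happens here is a transfer of two hydrogens, one from iridium and one from nitrogen, to a carbonyl group. We circle the metal next: the ligands on Ir1 at the start include pentamethylcyclopentadienyl and an amino alkoxide. O2 and N7 share a chain of methylene groups, N7 carries a methyl group, H7 sits on N7, and H1 sits on Ir1. The origin of the energies and structures is OrbMol v2, a neural network potential. The charges drawn on the metal and on its ring cancel, and the complex is neutral. At the start and at the end the two molecules form a single complex.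

The forecaster was given the drawing, the kind of step, the method and a note on the starting form, and no number. The forecaster took the metal for a neutral, electron-rich, saturated centre, with the methylated ring and the anionic O2 pushing density onto it, which made H1 strongly hydridic and left H7 acidic on N7, whose electrons were tied to the metal. The aldehyde was pictured docking first through a hydrogen bond from H7 to O6, which would deepen the starting minimum and count against the barrier. From there the forecaster saw a concerted, asynchronous, outer-sphere transfer, with H1 going to C5 first and H7 following to O6 as charge built on that oxygen. Donation from the forming amido nitrogen and from O2 into the vacated metal orbital seemed to make loss of the hydride cheap. The ether oxygen on the aryl ring was judged to dull C5 somewhat, with its inductive pull and the remote electron-poor heterocycle partly offsetting that. In the gas phase the hydrogen bond and the charge-separated saddle point had to rely on internal stabilisation, but the neutral ring arrangement seemed to keep separation modest. The forecaster judged that the strong hydride and the concerted delivery of the proton promised a low barrier and a fairly early to central saddle point, with Ir1-H1 stretched only a little and C5-H1 still long.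

Now we turn to the calculation. OrbMol v2 aims to copy ωB97M-V/def2-TZVPD; a small network taught at this level on like steps corrected the electronic energies. We write the profile on the board. The scale is gas-phase electronic energy, from the first minimum. The step has to cross a 16.3 kcal/mol barrier. The start is one located arrangement of the partners, in one conformer, which need not be the lowest. The forecast of 8.0 kcal/mol for the barrier was 8.3 kcal/mol too low. The end minus the start comes to -0.5 kcal/mol, and the two count as level. Zero-point energy is not part of the electronic energies, and a hydrogen moves in this step.

Now we follow the atoms along the path, taking the hydride first. Ir1-H1 runs from 1.60 Å in the starting form to 1.93 Å at the top of the barrier, and the guess for Ir1-H1 at the saddle, 1.70 Å, turned out 0.23 Å too short. C5-H1 is 1.22 Å at the top of the barrier and 1.10 Å in the final form, and the forecast of 1.62 Å for C5-H1 in the transition structure came out 0.40 Å too long. The hydride still bridges metal and carbon at the transition state, nearer to carbon, while the proton is on the move. The angle Ir1-H1-C5 measures 150° at the top of the barrier. We switch our marker to the other hydrogen: in the starting form N7-H7 is 1.02 Å, at the top of the barrier 1.16 Å. The angle N7-H7-O6 measures 168° at the top of the barrier. No length is given for O6-H7 at the saddle point, where the method is less sure. O6-H7 is 0.98 Å in the final form. The carbonyl group and the metal's own ligands finish the picture. O6-C5 passes from 1.22 Å through 1.32 Å at the top of the barrier to 1.41 Å. Ir1-N7 is 2.16 Å in the starting form, 2.10 Å at the top of the barrier and 1.96 Å in the final form, and Ir1-O2 measures 2.01 Å at the top of the barrier, against 2.07 Å in the starting form and 1.98 Å in the final form.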